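Picture what the forecaster had in hand: the two reactants, `C/[CH:7]=[CH:4]/N` and `C[C:1](=[NH:6])[CH3:5]`, the product `C[C:1]([NH:6][CH:7](C)[CH2:4]N)=[CH2:5]`, and the roll of bonds that change. What did it lack? Every number of the calculation.

Read the drawings yourself. H5 sits on C5, next to the double bond C1-N6. Between reactants and product C5-H5 breaks, H5-C4 forms and N6-C7 forms. C5-C1 rises to a double bond, C1-N6 drops to a single bond, and C4-C7 drops to a single bond. How many atoms take part? Six, and at the saddle point they make one ring.

Now the reasoning toward a barrier. The forecaster judged the two partners poorly matched in electronic terms. It reasoned that C7 would be the nucleophilic end of its molecule, while the forecaster thought N6 nucleophilic as well. It reasoned, mistakenly, that H5 would be delivered to the less electrophilic carbon; C4, which receives it, is in fact the more electrophilic end of its double bond. The forecaster mistakenly saw no strongly polarising group on either side (the amino group on C4 is a strong π donor), so it expected little help from charge transfer. The forecaster thought the bond from C5 to H5 not especially weakened. It expected some resistance from the methyl group on C7 to the approaching nitrogen. From all this the forecaster expected the reorganisation of the bonds to be costly.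

And the look of the saddle point? The forecaster expected the breaking bond to hydrogen to be clearly stretched. It expected the new nitrogen-carbon contact to be long still, since a heavy-atom bond and a hydrogen transfer would go hand in hand. The forecaster thought the step close to thermoneutral, so it expected a saddle point neither near the reactants nor near the product.

Turn to the geometry of the calculation. The ring at the saddle point shows lengths of 1.35 Å for H5-C4 and 2.09 Å for N6-C7 and 1.43 Å for C5-H5 at the transition state. A word on terms: by bond order is meant the Wiberg bond order in the IAO basis, by charge the IAO charge, at B3LYP-D3(BJ)/def2-SVP on the data set's geometries. On how far each bond has changed: C5-H5 has made 56% of its change in bond order at the transition state, H5-C4 has made 51% of its change in bond order, and N6-C7 has made 42% of its change in bond order. Over all three, the three forming and breaking bonds have made 49% of their change in bond order on average. The three bonds of the ring that stay bonded appear as C5-C1 with a bond order of 1.33, C1-N6 with a bond order of 1.53 and C4-C7 with a bond order of 1.35.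

How high is the saddle point? For the energies, the level is B3LYP-D3/TZVP in the gas phase and the energies are given in electronic energy, unless something else is named; a barrier is counted from the separate reactants, each as the data set optimised it on its own. Bond orders and charges are ours, at B3LYP-D3(BJ)/def2-SVP on the geometries of the RGD1 data set; the energies are that set's own, at B3LYP-D3/TZVP; the set assigned the saddle point to this reaction with a trained classifier, and it reports no path followed from it at a DFT level. The calculation gives a 41.8 kcal/mol barrier in electronic energy at B3LYP-D3/TZVP in the gas phase (above the separate reactants, each as the data set optimised it on its own). For the balance of the two sides it gives a reaction energy of -8.2 kcal/mol in electronic energy at B3LYP-D3/TZVP in the gas phase (between the molecules of the two sides, each as the data set optimised it on its own). At this level, and counted this way, the step lies further downhill than the forecaster's guess of close to thermoneutral. The way back meets a reverse barrier of 50.0 kcal/mol in electronic energy at B3LYP-D3/TZVP in the gas phase (above the product as the data set optimised it on its own).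

Now you can go through the items one by one. On the barrier: the blind forecast of 39.0 kcal/mol for the barrier in electronic energy at B3LYP-D3/TZVP in the gas phase (above the separate reactants, each as the data set optimised it on its own) was 2.8 kcal/mol too low. On the nitrogen-carbon distance: the blind forecast of 2.05 Å for N6-C7 at the transition state was 0.04 Å too short, which counts as a hit. On the bond from C5 to hydrogen: the forecast of 1.38 Å for C5-H5 was 0.05 Å too short, which counts as a hit. On the position of the saddle point: the blind forecast that the transition state would be central holds: this is a central transition state.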